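Student: Which bonds have to be made and broken to get from `C[C:6]#[N+:5][CH-:8][C:3](C(F)F)=[CH2:1]` to `C[C:6]1=[N:5][CH:8]=[C:3](C(F)F)[CH2:1]1`?

Tutor: C6-C1 is the one bond to be made, and what is lost elsewhere is bond order between atoms that stay joined. As drawn, from left to right, this step is a 1,5-electrocyclisation of a C-vinyl nitrile ylide. The reactant is an open chain with two formal charges, a plus on N5 and a minus on C8. C6 carries a methyl group, C8 carries one hydrogen, and C3 carries a difluoromethyl group. C1 is the methylene end of the C3-C1 double bond. The product is a neutral five-membered ring. The new bond C6-C1 joins the carbon bearing the methyl group to that methylene end, which becomes the saturated carbon of the ring. C6-N5 drops from a triple bond to a double bond. C3-C1 drops to a single bond. C8-C3 rises to a double bond. Both formal charges are gone on the product side.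

Both reaction energies are taken between the reactant and the product, each at its lowest located minimum, the reactant side's energy being taken off the product side's; everything here is at B3LYP-D3(BJ)/def2-SVP in the gas phase, the geometries and harmonic frequencies too; the class is one in which one molecule becomes another; 298.15 K, every species an ideal gas at 1 atm. A correction of +3.5 kcal/mol leads from this step's reaction energy of -42.4 kcal/mol in electronic energy to -38.9 kcal/mol in free energy. This correction is made of +1.2 kcal/mol in zero-point energy and thermal enthalpy and +2.3 kcal/mol in the entropy term. Over all 14,077 computed steps in which one molecule becomes another, whatever their class, none larger than 26 non-hydrogen atoms, the corrections centre on a median of 0.0 kcal/mol, with four in five between -1.7 kcal/mol and +2.8 kcal/mol; where no class is known, nothing is added to the electronic reaction energy; keep a margin of 2.8 kcal/mol. Within the class, over 99 counted steps, the correction has its median at +3.4 kcal/mol; +2.6 kcal/mol to +4.0 kcal/mol holds four of five; the step told here stands inside that range. The class's rule gives a further step's reaction energy in free energy as its electronic reaction energy plus 3.4 kcal/mol, give or take 0.8 kcal/mol (how far that range reaches from its median); neither margin says how accurate a reaction energy is at this level: each measures the spread of the correction. On this step the coarser rule adds nothing: -42.4 kcal/mol against -38.9 kcal/mol computed, 3.5 kcal/mol apart, outside the coarser rule's margin of 2.8 kcal/mol. By the class's median, -42.4 kcal/mol plus 3.4 kcal/mol, the estimate for this step is -39.0 kcal/mol: a gap of 0.1 kcal/mol to the computed -38.9 kcal/mol, inside the class's margin of 0.8 kcal/mol; on this step the class's rule is the closer of the two. With the geometries unchanged, a better level, ωB97M-V/def2-TZVP, gives this step an electronic reaction energy of -52.2 kcal/mol.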